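What the forecaster could see were the structures, the bonds that change, the level and the medium; what it could not see was any number of the calculation. The reaction as drawn is `FC(F)(F)c1ccc(cc1)CC[C@@H]1N(CCn2c(CC3CC3)n[c:1]([Cl:8])c21)[C@H](c1ccccc1)C(=O)NC.C[S-:9]>>FC(F)(c1ccc(cc1)CC[C@@H]1N(CCn2c(n[c:1](c21)[S:9]C)CC1CC1)[C@@H](C(NC)=O)c1ccccc1)F.[Cl-:8]`. The step is an attack by an anion at an aromatic carbon that bears a halogen.

In the substrate, C1 belongs to a five-membered ring with two nitrogens, which is fused to a six-membered ring. C1 bears Cl8 and stands between one ring nitrogen and a ring-fusion carbon. The methanethiolate brings S9 with a formal negative charge. Two bonds change: C1-S9 forms and C1-Cl8 breaks. In the product, S9 is bonded to C1 and to a methyl carbon, and Cl8 appears as chloride.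

The forecaster judged the ring a poor acceptor. It reasoned that only the neighbouring pyridine-like nitrogen could carry incoming charge (a mistake, since attack at C1 formally puts that charge on the ring-fusion carbon), with no nitro or carbonyl group on the ring to help. It thought the thiolate a soft and fairly stabilised anion, not an especially aggressive nucleophile. Attraction between the anion and the dipole of the substrate should pull the electronic energy of the saddle point down towards that of the separated species. The forecaster expected a further cost in free energy for bringing the two species together. From these costs the forecaster inferred a single figure for the barrier.

For the geometry, the forecaster expected an exergonic step because it judged chloride the more stable anion. It reasoned that this favoured a somewhat early transition state. It also reasoned that the poor acceptor pushed the other way, since chloride had to leave substantially for the charge to be accommodated. The forecaster guessed one length for each bond at the saddle point, with C1-Cl8 stretched and C1-S9 clearly longer than its final value.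

OrbMol v2 (a neural network potential) provided energies and structures. The measure is gas-phase free energy (1 atm, 298 K, low modes after Grimme), from the separate molecules.

For the step as drawn, the computation gives a 13.4 kcal/mol barrier. The blind forecast of 18.0 kcal/mol for the barrier lies 4.6 kcal/mol over the calculated value. The path began from one starting conformer.

GFN2-xTB gave charges and Wiberg bond orders. The two changing bonds show C1-S9 with a bond order of 0.51 at the transition state and C1-Cl8 with a bond order of 0.66. The methanethiolate has given up electron density at the saddle point, and the substrate has taken up electron density at the transition state.

The sulfur stands at a C1-S9 distance of 1.76 Å at the product end and at a C1-S9 distance of 2.21 Å at the transition state. The forecast of 2.15 Å for C1-S9 is 0.06 Å shorter than the calculated value. The departing chlorine appears at a C1-Cl8 distance of 1.73 Å at the start of the path and at a C1-Cl8 distance of 2.00 Å in the transition state. The forecast of 2.08 Å for C1-Cl8 is 0.08 Å longer than the calculated value. The potential approximates ωB97M-V/def2-TZVPD. A correction fitted to DFT on similar steps lowered the energy of the saddle point by three tenths of a kcal/mol.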